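Faced with `[N-:1]=[N+:7]=[N-:4].C[S+:9](C)[CH2:6]C1CC1>>C1CC1[CH2:6][N:1]=[N+:7]=[N-:4].C[S:9]C`, the forecaster thought of the primary carbon C6 and the three-membered ring beside it. As drawn, from left to right, this step is a bimolecular nucleophilic substitution at an onium salt by an anion. Partner A is `[N-:1]=[N+:7]=[N-:4]`, which bears N1, N4 and N7, and partner B is `C[S+:9](C)[CH2:6]C1CC1`, which bears C6 and S9.

What has to change? The drawing fixes it: N1-C6 forms and C6-S9 breaks. Partner A carries a net negative charge and partner B a positive charge on sulfur, while both products are neutral. The three-membered ring is intact on both sides.

How high should the climb be? The forecaster reasoned that the ring would leave the backside approach to C6 open. It thought that the ring could also offer a little stabilization to a partially positive carbon. The forecaster argued that the attraction between opposite charges should ease the step, while well solvated separate ions and the cost of bringing two species together would count against it.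

What should the transition state look like? The forecaster reasoned that the neutral sulfide would be an excellent leaving group, so C6-S9 should be stretched already at that point. It thought that a linear nucleophile with a long reach would attack from afar, so N1-C6 should still be long. The forecaster judged that the transition state would be central.

Where do the two changing bonds stand? Partner B holds C6 on sulfur, with C6-S9 at 1.84 Å at the reactant end of the path. The optimised structure of the saddle point has C6-S9 at 2.51 Å at the transition state. The forecast of 2.35 Å for C6-S9 was 0.16 Å too short.

On the incoming side, the product has N1-C6 at 1.49 Å at the product end of the path, and the saddle point has N1-C6 at 2.29 Å at the transition state. The forecast of 2.25 Å for N1-C6 was 0.04 Å too short, which counts as a hit.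

How high is the climb? Unless something else is named, barriers are counted from the separated molecules and given in free energy (low modes after Grimme, 1 atm), in a conductor-like polarizable continuum model of acetonitrile, at ωB97M-V/def2-TZVP//B3LYP-D3(BJ)/ma-def2-SVP (with p functions on hydrogen); the geometries were optimised in that medium too. Between the two sides of the arrow stands a -16.0 kcal/mol reaction energy in free energy (low modes after Grimme, 1 atm) between the separate, relaxed molecules of the two sides at ωB97M-V/def2-TZVP//B3LYP-D3(BJ)/ma-def2-SVP (with p functions on hydrogen) in a conductor-like polarizable continuum model of acetonitrile. The climb to the saddle point comes out as a 27.5 kcal/mol barrier in free energy (low modes after Grimme, 1 atm) above the separated molecules at ωB97M-V/def2-TZVP//B3LYP-D3(BJ)/ma-def2-SVP (with p functions on hydrogen) in a conductor-like polarizable continuum model of acetonitrile. The blind forecast of 20.0 kcal/mol for the barrier in free energy (low modes after Grimme, 1 atm) above the separated molecules at ωB97M-V/def2-TZVP//B3LYP-D3(BJ)/ma-def2-SVP (with p functions on hydrogen) in a conductor-like polarizable continuum model of acetonitrile was 7.5 kcal/mol too low.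

Where has the charge gone by then? Here the bond orders are of Wiberg's kind, in the IAO basis and the charges are IAO charges, at B3LYP-D3(BJ)/ma-def2-SVP (with p functions on hydrogen). Sulfur starts with 0.72 e on S9 at the reactant end of the path, and the saddle point has 0.28 e on S9 at the transition state. The carbon under attack starts with -0.32 e on C6 at the reactant end of the path, and the saddle point has -0.10 e on C6 at the transition state. The attacking nitrogen starts with -0.62 e on N1 at the reactant end of the path, and the saddle point has -0.54 e on N1 at the transition state. Between the two ions, partner A has given up 0.25 e of charge at the transition state, and partner B has taken up 0.25 e of charge at the transition state.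

How far have the bonds come? The computed structure has N1-C6 with a bond order of 0.24 at the transition state and C6-S9 with a bond order of 0.37. Inside partner A stand N1-N7 with a bond order of 1.84 and N7-N4 with a bond order of 2.01. N1-C6 stands at 25% of its change in bond order, and C6-S9 stands at 61% of its change in bond order. On average the two forming and breaking bonds stand at 43% of their change in bond order, and the step has a synchronicity of 0.58 at the transition state. The blind forecast that the transition state would be central holds: this is a central transition state.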